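Shown `c1c(cc(SC)cc1)N1C(=O)CN([c:3]2[cH:8][cH:2]cc(C(F)(F)F)c2)C[C@H]1C(=O)NC1CCCC1.[CH3:4]>>c1c(cc(SC)cc1)N1C(CN(C[C@H]1C(=O)NC1CCCC1)[C:3]1C=C(C=[CH:2][C@H:8]1[CH3:4])C(F)(F)F)=O`, the forecaster pictured at once an adduct with the odd electron spread over the ring.

As drawn, the step is an addition of a small carbon radical to a carbon of a six-membered aromatic ring.

The aromatic ring that reacts is the one carrying the trifluoromethyl group. Its carbon C3 is bonded to the nitrogen of the lactam ring, and C8 sits between C3 and C2. The other aromatic ring, with its sulfur group, is drawn unchanged, and so is the amide on the cyclopentyl side. In the product C8 carries a hydrogen and the new methyl group. C8-C4 forms, and C3-C8 and C8-C2 each drop to a single bond.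

The forecaster reasoned that the lone pair on the nitrogen at C3 could stabilise the odd electron directly. The trifluoromethyl group should help a little as well. Both effects should lower the barrier slightly relative to plain benzene. The forecaster thought the nitrogen group might be twisted out of conjugation, so that the gain should stay small. The forecaster reasoned that a reactive methyl radical should meet the ring at an early transition state with only a small electronic barrier. The forecaster judged that the entropic penalty of two species becoming one should dominate the free energy barrier. It expected a long forming bond at such an early transition state.

Now the calculation: values are gas-phase free energy (298 K and 1 atm, Grimme's treatment of low modes), measured from the separated molecules.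

OrbMol v2 (a neural network potential) supplied the structures and energies.

The substrate and the methyl radical meet an 18.0 kcal/mol barrier. A single initial conformer underlies the barrier.

The blind forecast of 16.5 kcal/mol for the barrier came out 1.5 kcal/mol too low.

Across the whole step comes a reaction energy of -6.0 kcal/mol, between the separated, relaxed molecules of the two sides.

Now the ring bonds around the attacked carbon. The substrate has a C3-C8 length of 1.40 Å at the path's reactant end and a C8-C2 distance of 1.38 Å at the path's start. Next come a C3-C8 distance of 1.43 Å at the saddle and a C8-C2 distance of 1.41 Å at the transition state. The adduct then shows a C3-C8 distance of 1.51 Å in the path's last minimum and a C8-C2 distance of 1.50 Å at the path's product end.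

For the new bond itself the computation shows C8-C4 measuring 1.55 Å at the path's end and a C8-C4 distance of 2.21 Å at the saddle.

The forecast of 2.28 Å for C8-C4 ended up 0.07 Å too long. The potential aims to copy ωB97M-V in def2-TZVPD. The energy of the separated reactants was raised by four tenths of a kcal/mol, a shift fitted to DFT on similar steps.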